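`N/[N:3]=[C:9](/N)[CH2:4][CH:1]=O`

Let us put the bonds on the board. C9-C1 forms and C4-N3 forms, while C4-C1 breaks. C9-N3, drawn double in the reactant, drops to a single bond in the product. The reactant is `N/[N:3]=[C:9](/N)[CH2:4][CH:1]=O`: a chain in which C9 carries an amino group and the methylene C4, and C4 carries the formyl carbon C1. The product is `N[N:3]1[C@@:9](N)([CH:1]=O)[CH2:4]1`. There the formyl group stands on C9, and C4 is bonded to N3, so N3, C9 and C4 close a three-membered ring. In words, the formyl carbon leaves C4 for its neighbour C9, and the methylene carbon it leaves takes hold of the nitrogen.

At the saddle point the reacting atoms C1, C4, N3 and C9 form a ring of four atoms. We now write down how we count energies: barriers are counted from the minimum at the reactant end of the path; unless something else is named they are given in electronic energy, in the gas phase, at B3LYP-D3(BJ)/def2-SVP. That same level is the one at which the saddle point and the two minima beside it were optimised; everything else we write up is a single point on those structures.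

How high does this saddle point stand above the chain, and what does the product cost? For the climb the computation returns a barrier in electronic energy above the minimum at the reactant end of the path at B3LYP-D3(BJ)/def2-SVP in the gas phase that comes to 83.4 kcal/mol. Across the whole step it finds a reaction energy of 31.7 kcal/mol in electronic energy between the minima at the two ends of the path at B3LYP-D3(BJ)/def2-SVP in the gas phase.

What remains if we take out the dispersion term and keep everything else? We then get a barrier in electronic energy above the minimum at the reactant end of the path at B3LYP/def2-SVP//B3LYP-D3(BJ)/def2-SVP in the gas phase that comes to 83.8 kcal/mol, alongside a reaction energy of 31.8 kcal/mol in electronic energy between the minima at the two ends of the path at B3LYP/def2-SVP//B3LYP-D3(BJ)/def2-SVP in the gas phase. Put as a shift, at B3LYP-D3(BJ)/def2-SVP, in electronic energy, the D3(BJ) dispersion term moves the barrier, counted from the minimum at the reactant end of the path, by 0.4 kcal/mol, which counts as about the same.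

And how does the number read at the third level on our list? Here the single points yield a barrier in electronic energy above the minimum at the reactant end of the path at ωB97M-V/def2-TZVP//B3LYP-D3(BJ)/def2-SVP in the gas phase that comes to 84.3 kcal/mol. For the step as a whole they yield a reaction energy of 29.2 kcal/mol in electronic energy between the minima at the two ends of the path at ωB97M-V/def2-TZVP//B3LYP-D3(BJ)/def2-SVP in the gas phase. Against the level of the geometries, going from B3LYP-D3(BJ)/def2-SVP to ωB97M-V/def2-TZVP//B3LYP-D3(BJ)/def2-SVP, in electronic energy in the gas phase, moves the barrier, counted from the minimum at the reactant end of the path, by 0.9 kcal/mol, which counts as about the same.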